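In `FC(F)(F)[C:2]#[N+:8][S-:4].c1csc([CH:3]=[O:5])c1>>FC(F)(F)[C:2]1=[N:8][S:4][O:5][C@H:3]1c1cccs1`, a trifluoromethyl group sits on C2 of the nitrile sulfide, and a thiophene ring, attached through the ring carbon next to its sulfur, sits on the carbonyl carbon C3 of the aldehyde. The step drawn here, read from left to right, is a 1,3-dipolar cycloaddition of a nitrile sulfide to a carbonyl group. This way round is one of two ways in which these two partners could add; calculation alone does not settle which way such partners take in an experiment. The left side holds two molecules, each neutral overall. The nitrile sulfide is an open chain of C2, N8 and S4, drawn with a triple bond between C2 and N8, a formal positive charge on N8 and a formal negative charge on the terminal S4. The aldehyde is a thiophene with a formyl group: C3 carries one hydrogen and a double bond to O5. The right side holds one molecule, in which a five-membered ring of C2, N8, S4, O5 and C3 stands free of formal charges and carries the thiophene ring as a substituent. Two bonds form: C2-C3 joins the carbon end of the nitrile sulfide to the carbonyl carbon, and S4-O5 joins its sulfur end to the carbonyl oxygen. C2-N8 is drawn as a double bond in the product, and C3-O5 drops to a single bond. In the product, C3 bears four different substituents and is drawn with one defined configuration. The comparison is of electronic energies in the gas phase; one set of geometries, optimised at B3LYP-D3(BJ)/def2-SVP, serves both levels; reaction energies are differences between the separate, relaxed molecules of the two sides. For this step the calculation gives a reaction energy of -18.4 kcal/mol at B3LYP-D3(BJ)/def2-SVP and of -31.7 kcal/mol at ωB97M-V/def2-TZVP; the shift is -13.3 kcal/mol. Within the class, over 63 counted steps, the median shift is -8.3 kcal/mol, with eight of ten between -10.0 kcal/mol and -6.9 kcal/mol; not among those counted, this step lies under that span. As to a further step of the class, the reaction energy at ωB97M-V/def2-TZVP is estimated as the one at B3LYP-D3(BJ)/def2-SVP less 8.3 kcal/mol; 1.7 kcal/mol is the margin (how far that span reaches from its median); it is the shift's spread that the margin measures: how near either level comes to the true value is another matter. For this step the rule yields -18.4 kcal/mol less 8.3 kcal/mol, that is -26.7 kcal/mol; the value computed at ωB97M-V/def2-TZVP is -31.7 kcal/mol, 5.0 kcal/mol away, outside the margin.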